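Question: for the ring closure `O[C:9](CC=[CH2:7])=[O:8]>>O[C:9]1([OH:8])CC=[CH:7]1`, what does a forecast made from the structures alone say about the barrier, about the lengths of the forming bonds and about the look of the transition state, and how does each guess stand against the calculation?

The forecaster thought at once of a four-centre hydrogen shift. The drawn structures give the frame for that thought. The reactant `[CH2:7]=CC[C:9](=[O:8])O` carries a terminal alkene carbon, C7, and a carboxyl carbon, C9, with its doubly bonded oxygen O8. In the product `O[C:9]1([OH:8])[CH:7]=CC1` the carboxyl carbon has become a ring atom that bears two hydroxyl groups. On the way C9-C7 forms and closes a four-membered carbon ring, O8-H7 forms, and C7-H7 breaks. The carbon-oxygen double bond C9-O8 drops to a single bond. The reacting atoms C7, H7, O8 and C9 themselves make up a ring of four atoms at the transition state.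

The forecaster reasoned that the hydrogen would have to cross this four-membered array in place of the roomier array of an ordinary ene reaction. It argued that a hydrogen on an alkene carbon is strongly held, and that its delivery to O8 would suffer from a cramped path with poor orbital overlap. The forecaster also held that the product should lie well above the reactant, since a carbonyl group would be given up for a diol carbon inside a small unsaturated ring. The forecaster judged that the hydroxyl group already on C9 would bring no relief, since no conjugation would be gained. From these two costs it expected a very high barrier, of the kind it associated with forbidden four-centre hydrogen shifts. The forecaster inferred that an energetically costly step should push the transition state toward the product. It therefore expected the new carbon-carbon bond to be fairly far along at the saddle point, and it expected the hydrogen to be more than midway across to oxygen. The guessed lengths for the two forming bonds and the guessed position of the transition state would follow from that picture.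

Now the geometry of the saddle point. The calculation gives 2.31 Å for C9-C7 and 1.06 Å for O8-H7 and 1.78 Å for C7-H7 at the transition state. For reference, the ring bond ends as C9-C7 at 1.54 Å at the product end of the path, the new hydroxyl bond as O8-H7 at 0.97 Å, and the breaking bond starts as C7-H7 at 1.09 Å at the reactant end of the path.

How far has each bond come? Here bond orders are Wiberg bond orders in the IAO basis and charges are IAO charges, at B3LYP-D3(BJ)/def2-SVP. By the calculation, C9-C7 has made 27% of its change in bond order at the transition state, while O8-H7 has made 67% of its change in bond order and C7-H7 has made 78% of its change in bond order. As for the two forming bonds, the bond order of C9-C7 at the transition state, 0.26, is smaller than that of O8-H7, 0.58. The carbonyl bond appears as C9-O8 with a bond order of 1.24 at the transition state. Over the whole set, the three forming and breaking bonds have made 57% of their change in bond order on average. On the course of the reaction, along the path the bonds change in one stage, and along the path C7-H7 and O8-H7 change together.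

The charges tell where the electrons sit while the hydrogen is in transit. The alkene carbon goes from C7 with a charge of -0.29 e at the reactant end of the path to C7 with a charge of -0.51 e at the transition state. The migrating hydrogen goes from H7 with a charge of 0.14 e at the reactant end of the path to H7 with a charge of 0.34 e at the transition state.

What remains is the energy. For everything that comes now, the level is ωB97M-V/def2-TZVP//B3LYP-D3(BJ)/def2-SVP in the gas phase and the energies are given in electronic energy, unless something else is named; a barrier is counted from the minimum at the reactant end of the path. The calculation gives an 87.5 kcal/mol barrier in electronic energy above the minimum at the reactant end of the path at ωB97M-V/def2-TZVP//B3LYP-D3(BJ)/def2-SVP in the gas phase. For the step as a whole it gives a reaction energy of 34.5 kcal/mol in electronic energy between the minima at the two ends of the path at ωB97M-V/def2-TZVP//B3LYP-D3(BJ)/def2-SVP in the gas phase.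

The verdicts come guess by guess. On the ring-closing bond, the blind forecast of 2.05 Å for C9-C7 at the transition state came out 0.26 Å too short. On the bond from oxygen to the migrating hydrogen, the forecast of 1.30 Å for O8-H7 came out 0.24 Å too long. On the place of the saddle point along the path, the blind forecast that the transition state would be late does not hold: this is a central transition state. On the height of the climb, the blind forecast of 78.0 kcal/mol for the barrier in electronic energy above the minimum at the reactant end of the path at ωB97M-V/def2-TZVP//B3LYP-D3(BJ)/def2-SVP in the gas phase came out 9.5 kcal/mol too low.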